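Looking at `CC(C)[C:2](C)=[C:8]=O.COC(=O)[CH:6]=[O:3]>>COC(=O)[C@H:6]1[C@:2](C)(C(C)C)[C:8](=O)[O:3]1`, which bonds have to be made, which have to be broken, and how far does the barrier depend on the kind of calculation?

The step drawn here, read from left to right, is a [2+2] cycloaddition of a ketene with a carbonyl compound to a beta-lactone.

Two bonds have to be made: C2-C6 joins a carbon of one molecule to a carbon of the other, and C8-O3 joins a carbon of the one to an oxygen of the other. No bond has to be broken outright. Two double bonds each give up one bond instead: C2-C8 drops to a single bond, and C6-O3 drops to a single bond.

Now take the molecules in turn. The ketene is `C[C:2](=[C:8]=O)C(C)C`. Its central carbon, C8, carries two double bonds, one to C2 and one to an oxygen atom that has no label. C2 bears a methyl group and an isopropyl group, and it has no hydrogen atom. The carbonyl compound is `COC(=O)[CH:6]=[O:3]`. Its reacting double bond lies between C6 and O3. C6 bears one hydrogen atom and a methyl ester group, and the ester group holds a carbonyl group of its own, which is not among the bonds that change.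

The product is `COC(=O)[C@@H:6]1[O:3][C:8](=O)[C@@:2]1(C)C(C)C`. New in it is a four-membered ring of C2, C6, O3 and C8. C2 now bears its methyl and isopropyl groups beside two ring bonds, C6 its hydrogen and ester group, and C8 its unlabelled oxygen as a carbonyl group, with O3 as the ring oxygen. C2 and C6 are stereocentres, each drawn with one defined configuration.

The geometries come from B3LYP-D3(BJ)/def2-SVP; the barriers, electronic energies in the gas phase, count from the separated molecules.

The barrier of this step: 25.7 kcal/mol at B3LYP/def2-SVP; 17.2 kcal/mol at B3LYP-D3(BJ)/def2-SVP; the move, -8.5 kcal/mol.

Of its class 357 steps are computed alike: for them that move has a median of -5.8 kcal/mol, and eight of ten lie between -7.6 kcal/mol and -4.4 kcal/mol: this step lies under the lower end of that span.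

For a next step of this class computed alike: add the class's median to the barrier at B3LYP/def2-SVP and allow for 1.8 kcal/mol: so near the sum came to the barrier at B3LYP-D3(BJ)/def2-SVP in eight of ten or more of these steps.

For this step the sum did not come within the allowance: 19.9 kcal/mol, 2.7 kcal/mol from its barrier at B3LYP-D3(BJ)/def2-SVP.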